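The question: how high is the barrier for the breakup of `N#CC[C@H:3]1[CH2:5][O:4][C:1]1=O` into `C=CCC#N` and `O=C=O`, and what does the transition state look like?

The forecaster saw the structures, the bonds that change, the level and the medium, and no number of the calculation. The reactant is a four-membered lactone ring. C1 is the carbonyl carbon, bonded to O4 and C3. C5 is a methylene bonded to O4 and C3, and C3 bears the cyanomethyl group. Two bonds break, C3-C1 and C5-O4. C3-C5 rises to a double bond, and O4-C1 rises to a double bond. The products are an alkene and carbon dioxide.

The forecaster reasoned that both ring bonds would stretch in a single event. It expected the cost of stretching two sigma bonds at once to outweigh the relief of opening the ring. It also argued that the geometry of the ring would be poorly suited to a clean orbital crossing. The forecaster thought that C5-O4 would stretch further than C3-C1 and that partial positive charge would gather on C5. A bare methylene at C5 would offer that charge no help. The cyanomethyl group on C3 should neither strongly assist nor strongly hinder the breakup. The barrier should therefore stay close to that of the unsubstituted ring, perhaps marginally raised. The forecaster pictured both bonds as well past their reactant lengths but far from separated. It expected C3-C1 to be the shorter of the two. The forecaster pictured C3-C5 as only partly contracted. It concluded that the transition state would sit in the middle of the path.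

The calculation locates a saddle point with a single imaginary frequency of 879i cm-1. Of the stretching of the two breaking bonds in the imaginary mode, C3-C1 makes up 70%. Now the two breaking bonds, one at a time.

Take the carbon-carbon bond: the path has C3-C1 measuring 1.54 Å at the reactant end of the path, then C3-C1 measuring 1.84 Å at the transition state. The forecast of 1.95 Å for C3-C1 came out 0.11 Å too long, which counts as a hit.

For the carbon-oxygen bond the same path has C5-O4 measuring 1.46 Å at the reactant end of the path, then C5-O4 measuring 2.07 Å at the transition state. The forecast of 2.05 Å for C5-O4 came out 0.02 Å too short, which counts as a hit.

The bonding comes next. Bond orders are Wiberg bond orders in the IAO basis and charges are IAO charges, at B3LYP-D3(BJ)/def2-SVP. The breaking bonds show a C3-C1 bond order of 0.49 at the transition state and a C5-O4 bond order of 0.26. The two other ring bonds show a C3-C5 bond order of 1.30 and an O4-C1 bond order of 1.48.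

How far has each breaking bond come? C3-C1 has covered 47% of the way to its product bond order, and C5-O4 has covered 71% of the way to its product bond order. At the transition state, C5-O4 is further along than C3-C1. On average the two breaking bonds stand at 59% of their change in bond order at the transition state. The blind forecast that the transition state would be central holds: the transition state is central. Along the path the bonds change in one stage.

What remains is the energy. Barriers are counted from the reactant at its lowest located minimum; unless something else is named they are given in enthalpy, in the gas phase, at ωB97M-V/def2-TZVP//B3LYP-D3(BJ)/def2-SVP. For the whole step the calculation gives a reaction energy of -14.0 kcal/mol in enthalpy between the separate, relaxed molecules of the two sides at ωB97M-V/def2-TZVP//B3LYP-D3(BJ)/def2-SVP in the gas phase. The climb to the transition state comes out as a 41.7 kcal/mol barrier in enthalpy above the reactant at its lowest located minimum at ωB97M-V/def2-TZVP//B3LYP-D3(BJ)/def2-SVP in the gas phase. The blind forecast of 43.0 kcal/mol for the barrier in enthalpy above the reactant at its lowest located minimum at ωB97M-V/def2-TZVP//B3LYP-D3(BJ)/def2-SVP in the gas phase came out 1.3 kcal/mol too high, which counts as a hit.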